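In `O=[S:1]1(=O)[CH2:4][CH:9]=[CH:2][C:6](c2ccccc2)=[CH:7][CH2:3]1>>O=[S:1]=O.c1ccc(/[C:6](=[CH:2]/[CH:9]=[CH2:4])[CH:7]=[CH2:3])cc1`, the sulfur S1 carries two oxygen atoms and stands between two methylene groups, C3 and C4, in a seven-membered ring. As drawn, from left to right, this step is a cheletropic loss of sulfur dioxide from a 2,7-dihydrothiepine 1,1-dioxide to a hexa-1,3,5-triene whose middle double bond is cis along the chain. Each methylene carbon is bonded to S1 and to one alkene carbon: C3 to C7 and C4 to C9. The ring holds two carbon-carbon double bonds, C9-C2 and C6-C7, joined by the single bond C2-C6. C9, C2 and C7 each bear one hydrogen, and C6 bears a phenyl group and no hydrogen. The phenyl group stands two bonds from C3, along C7, and three bonds from C4, along C9 and C2, so the two carbons bonded to sulfur are inequivalent as drawn. Two bonds break, C4-S1 and C3-S1, and S1 departs with its two oxygen atoms as sulfur dioxide, in which it bears no carbon. No new bond joins atoms that were apart in the reactant. C4-C9, C2-C6 and C7-C3 each rise to a double bond, and C9-C2 and C6-C7 each drop to a single bond. In the open chain, C3 and C4 are now terminal methylene groups, each doubly bonded to its one carbon neighbour, and the phenyl group on C6 stands on the middle double bond, C2-C6. Geometries from B3LYP-D3(BJ)/def2-SVP; on them electronic energies in the gas phase, barriers from the reactant at its lowest located minimum. This step's barrier is 20.0 kcal/mol at B3LYP-D3(BJ)/def2-SVP and 37.3 kcal/mol at ωB97M-V/def2-TZVP: it moves by +17.3 kcal/mol. Over 109 steps of the class, computed alike, that change has a median of +16.9 kcal/mol; its middle eight tenths run from +16.1 kcal/mol to +17.3 kcal/mol: this step lies at the upper edge of that span. The barrier at B3LYP-D3(BJ)/def2-SVP with the class's median added came within 0.8 kcal/mol of the barrier at ωB97M-V/def2-TZVP in eight of ten or more of these steps: allow for as much on a next step of the class. With nothing added this step's barriers at B3LYP-D3(BJ)/def2-SVP and at ωB97M-V/def2-TZVP lie 17.3 kcal/mol apart; the sum with the median, 36.9 kcal/mol, is 0.4 kcal/mol off, within the allowance. This step is itself among the 109 steps counted.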